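In `[BH3-:1][NH3+:8].C[N:5]=[CH2:7]>>[BH2:1][NH2:8].C[NH:5][CH3:7]`, H8-N5 forms, H1-C7 forms, H8-N8 breaks and B1-H1 breaks. All four are bonds to hydrogen, two made and two lost. The left side holds two partners. The first, `[BH3-:1][NH3+:8]`, has boron and nitrogen joined by a single bond, three hydrogens on B1, three hydrogens on N8, a formal negative charge on B1 and a formal positive charge on N8. Of the hydrogens on B1, H1 is the one that leaves, and of those on N8, H8 is the one that leaves. The second partner, `C[N:5]=[CH2:7]`, is an imine: C7 is a methylene end, N5 carries a methyl group, and a double bond joins the two atoms. That double bond offers two ends, and each end takes one hydrogen: H8 passes from nitrogen to nitrogen, and H1 passes from boron to carbon. C7-N5 drops to a single bond. The boron-nitrogen compound therefore gives up two hydrogens, one from each of its heavy atoms, and the imine takes up two, one on each atom of its double bond. On the right stand `[BH2:1][NH2:8]` and `C[NH:5][CH3:7]`. The first of these has two hydrogens on B1 and two on N8, and both atoms are drawn with no formal charge. The second has the former H8 on N5 between two methyl groups; C7 is now one of those groups, with the former H1 as its third hydrogen. Counting neighbours, B1 goes from four to three and N8 from four to three, while N5 goes from two to three and C7 from three to four. The methyl group stays on N5 on both sides. How high does the saddle point of this step stand above the complex of the two partners?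

Each number in a solvent rests on single points at the gas-phase geometries, in electronic energy at B3LYP-D3(BJ)/def2-SVP, and is set against the gas phase; the barrier is counted from the complex of the two partners; up to 0.5 kcal/mol counts as about the same. For this transfer of two hydrogens the calculation finds a barrier of 17.7 kcal/mol in the gas phase. The conductor-like model raises the barrier by 4.2 kcal/mol in acetonitrile and raises it by 2.4 kcal/mol in toluene. SMD raises the barrier by 4.3 kcal/mol in acetonitrile and raises it by 2.2 kcal/mol in toluene. Which of the two continuum models is used, the conductor-like one or SMD, moves the barrier by no more than 0.5 kcal/mol for either solvent. The charges are IAO charges. The named atoms are B1 and N8 of the boron-nitrogen partner, H1 on B1, H8 on N8, and N5 and C7 of the imine; at them H8-N5 forms, H1-C7 forms, H8-N8 breaks, B1-H1 breaks and C7-N5 drops to a single bond. The named atoms bear about as much charge, whatever its sign, at the transition state as at the reactant end of the path. Take 100 steps computed alike whose named atoms bear about as much charge, signs aside, at the transition state: acetonitrile in the conductor-like model lowers the barrier in 51 of them, leaves it about the same in 33 and raises it in 16; this step is among the 16 with the higher barrier; in SMD acetonitrile raises this step's barrier.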